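The bond to be made and the bond to be broken can both be named from the labelled drawing of the step: `C[N+:5](C)([CH2:6][C:3](N1CCCC1)=[CH2:1])[O-:4]>>C[N:5](C)[O:4][CH2:1][C:3](N1CCCC1)=[CH2:6]`. As drawn, from left to right, this step is a [2,3]-Meisenheimer rearrangement of an allylic amine oxide. On the product side C1-O4 is a new bond, between the methylene end C1 and the oxygen O4, and C6-N5, between the methylene carbon C6 and the nitrogen N5, is lost. The reactant `[CH2:1]=[C:3]([CH2:6][N+:5](C)(C)[O-:4])N1CCCC1` is an amine oxide, neutral overall, with a formal positive charge on N5 and a formal negative charge on O4. N5 bears two methyl groups. C3, the central carbon of the three-carbon allyl chain, bears a pyrrolidine ring attached through the ring nitrogen. In the reactant C1 is the terminal methylene of the carbon-carbon double bond, and C6 is the saturated carbon on nitrogen. C1 and C6 are the two ends of the chain: the nitrogen N5 is bound at one end in the reactant, and the oxygen O4 at the other in the product. The product `[CH2:6]=[C:3]([CH2:1][O:4][N:5](C)C)N1CCCC1` is an allyl ether of a hydroxylamine with no formal charges, in which O4 bridges N5 and C1. C1-C3 drops to a single bond, and C3-C6 rises to a double bond. C6 is now the terminal methylene. Both reaction energies are taken between the reactant and the product, each at its lowest located minimum, the reactant side's energy being taken off the product side's; energies, geometries and harmonic frequencies alike come from B3LYP-D3(BJ)/def2-SVP, gas phase; the class is one in which one molecule becomes another. This step's reaction energy is -16.5 kcal/mol in electronic energy and -17.2 kcal/mol with zero-point energy: a correction of -0.7 kcal/mol. Every vibration keeps some energy even at absolute zero, its zero-point energy, and the correction is the change of that energy; as many molecules leave as entered, and what changes is how stiff the vibrations are. Taking every class together, over 17,607 computed steps in which one molecule becomes another, none larger than 26 non-hydrogen atoms, the corrections have their median at 0.0 kcal/mol; -0.9 kcal/mol to +1.9 kcal/mol holds four in five; without a class to go by, the rule by the count of molecules gives the estimate: the electronic reaction energy itself, with a margin of 1.9 kcal/mol. Within the class, over 91 counted steps, the correction has its median at -0.6 kcal/mol; -1.0 kcal/mol to -0.1 kcal/mol holds four of five; the step told here stands inside that range. On a further step of the class the estimate of the reaction energy with zero-point energy is its electronic reaction energy less 0.6 kcal/mol, with a margin of 0.5 kcal/mol, that range's farthest reach from its median, which covers at least four in five of the counted steps; the two margins come from how far the corrections scatter; the error of the level itself is in neither; this class's margin exceeds half of its median correction (0.5 kcal/mol against 0.6 kcal/mol): four in five counted steps are corrected the same way, by anything from -1.0 kcal/mol to -0.1 kcal/mol, so the class's rule gives the sign rather than the amount. On this step the rule by the count of molecules adds nothing: -16.5 kcal/mol against -17.2 kcal/mol computed, 0.7 kcal/mol apart, inside the count's margin of 1.9 kcal/mol. By the class's median, -16.5 kcal/mol less 0.6 kcal/mol, the estimate for this step is -17.1 kcal/mol: a gap of 0.1 kcal/mol to the computed -17.2 kcal/mol, inside the class's margin of 0.5 kcal/mol; the nearer estimate is the class's.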